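The forecaster could see the two structures and the bonds that change, and it could not see any number of the calculation. The reaction as drawn is `Fc1ccc(-c2cccc[n:8]2)cc1.[CH2:7]1[O:6][O:2]1>>Fc1ccc(-c2cccc[n+:8]2[O-:6])cc1.[CH2:7]=[O:2]`.

As drawn, from left to right, this step is an oxidation of a pyridine at nitrogen to its N-oxide by a dioxirane.

Partner A is `Fc1ccc(-c2cccc[n:8]2)cc1`, which bears N8, and partner B is `[CH2:7]1[O:6][O:2]1`, which bears O2, O6 and C7. Partner B is a three-membered ring of one carbon and two oxygens. Partner A has a six-membered ring with one nitrogen, and the fluorinated benzene ring stands on the carbon next to that nitrogen.

Which bonds have to change? N8-O6 forms, while O6-O2 and O6-C7 break, and O2-C7 rises to a double bond. On the right of the drawing N8 bears a positive formal charge and O6 a negative one.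

What did the forecaster make of this? The forecaster reasoned that the lone pair of N8 should attack O6 along the line of the weak oxygen-oxygen bond. It reasoned that O2 should take the electron pair and collapse onto C7. The forecaster expected a large driving force from turning a peroxide into a carbonyl group.

How high should the barrier be? The forecaster judged that a strong electrophilic oxygen donor should react readily with a pyridine nitrogen. It expected a barrier above that of a simple trialkylamine because the ring lone pair should be less available and the neighbouring aryl group should interfere. The remote fluorine should have a small effect.

What should the transition state look like? The forecaster pictured O6-O2 as the main coordinate and expected a strong stretch from its ring value. The forecaster expected O6-C7 to lengthen slightly because that bond should be released once the peroxide had broken. The forecaster concluded that the large driving force and the small change in O6-C7 should mark an early transition state.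

Now to the energies: unless the sentence names something else, read every energy as electronic energy at B3LYP-D3(BJ)/def2-SVP in the gas phase and every barrier as measured from the separated molecules. How far apart do the two sides of the drawing lie? The calculation arrives at a -32.2 kcal/mol reaction energy between the separate, relaxed molecules of the two sides, in electronic energy at B3LYP-D3(BJ)/def2-SVP in the gas phase.

Which frontier orbitals face each other across the narrower gap? On this question, the gap from the HOMO of partner B to the LUMO of partner A, 6.2 eV, is larger than the gap from the HOMO of partner A to the LUMO of partner B, 5.6 eV.

What does it cost to bring the two partners into the geometry of the saddle point? On that cost, the electronic distortion energy of partner A at B3LYP-D3(BJ)/def2-SVP in the gas phase, 2.7 kcal/mol, is smaller than that of partner B, 34.4 kcal/mol. And how high is the barrier? The 2.7 kcal/mol of electronic energy to distort partner A, the 34.4 kcal/mol of electronic energy to distort partner B and the electronic interaction energy of -28.1 kcal/mol between them add up to the barrier of 9.0 kcal/mol in electronic energy above the separated molecules at B3LYP-D3(BJ)/def2-SVP in the gas phase. The blind forecast of 14.0 kcal/mol for the barrier in electronic energy above the separated molecules at B3LYP-D3(BJ)/def2-SVP in the gas phase was 5.0 kcal/mol too high.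

What kind of point is this saddle? The optimised structure carries a single imaginary frequency of 464i cm-1. The path runs in one stage. Of the stretching of the three forming and breaking bonds in the imaginary mode, N8-O6 makes up 48%, and of the stretching of the three forming and breaking bonds in the imaginary mode, O6-C7 makes up 14%.

What happens to the peroxide bond? The ring starts with O6-O2 at 1.50 Å at the reactant end of the path, and the saddle point has O6-O2 at 1.96 Å at the transition state. The forecast of 1.95 Å for O6-O2 was 0.01 Å too short, which counts as a hit.

What of the ring bond between O6 and C7? The ring starts with O6-C7 at 1.38 Å at the reactant end of the path, and the saddle point has O6-C7 at 1.46 Å at the transition state. The forecast of 1.50 Å for O6-C7 was 0.04 Å too long, which counts as a hit.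

What of the new contact to the nitrogen? The saddle point has N8-O6 at 1.77 Å, and the path ends with N8-O6 at 1.27 Å at the product end of the path.

How far has each bond come at the saddle point? The bond orders are of Wiberg's kind, in the IAO basis and the charges are IAO charges. The computed structure has N8-O6 with a bond order of 0.53 at the transition state, O6-O2 with a bond order of 0.42 and O6-C7 with a bond order of 0.81. Beside them stands O2-C7 with a bond order of 1.20. N8-O6 has covered 42% of the way to its product bond order, O6-O2 has covered 57% of the way to its product bond order, and O6-C7 has covered 15% of the way to its product bond order. Along the path O6-O2 changes before O6-C7. The three changes come with a synchronicity of 0.70 at the transition state. On average the three forming and breaking bonds stand at 38% of their change in bond order at the transition state. The blind forecast that the transition state would be early holds: the saddle point is early.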